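`Fc1ccc(/[CH:8]=[S+:7]/[O-:9])cc1.CS[CH:3]=[CH2:5]`

Which bonds change between the labelled atoms when this sulfine and this alkene combine, and what barrier does the step have? The para-fluorophenyl group sits on C8 of `Fc1ccc(/[CH:8]=[S+:7]/[O-:9])cc1`, and C8 also bears one hydrogen. C8 is doubly bonded to S7, and S7 carries O9; as drawn, S7 has a formal positive charge and O9 a formal negative charge. In `CS[CH:3]=[CH2:5]` a methylsulfanyl group sits on C3, which also bears one hydrogen, and C3 is doubly bonded to C5, a methylene end. The reaction as drawn is `Fc1ccc(/[CH:8]=[S+:7]/[O-:9])cc1.CS[CH:3]=[CH2:5]>>CS[C@@H:3]1[O:9][S:7][C@@H:8](c2ccc(F)cc2)[CH2:5]1`. As drawn, from left to right, this step is a 1,3-dipolar cycloaddition of a sulfine (a thiocarbonyl oxide) to an alkene.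

The sulfine brings a chain of three atoms, C8, S7 and O9, with carbon at one end and oxygen at the other. The alkene brings its two doubly bonded carbons, C3 and C5. Two bonds form. C8-C5 joins the carbon bearing the para-fluorophenyl group to the methylene end of the alkene, and O9-C3 joins the oxygen to the carbon bearing the methylsulfanyl group. C8-S7 drops to a single bond, and C5-C3 drops to a single bond. The para-fluorophenyl group and the methylsulfanyl group take part in none of these bond changes. The new ring in `CS[C@@H:3]1[O:9][S:7][C@@H:8](c2ccc(F)cc2)[CH2:5]1` has five atoms, with O9 and S7 adjacent. C3 now bears the methylsulfanyl group and O9, C8 bears the para-fluorophenyl group and S7, and S7 and O9 are neutral as drawn.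

Electronic energies in the gas phase, barriers from the complex of the two partners; both levels on geometries from B3LYP-D3(BJ)/def2-SVP. This step's numbers are for its exo transition state. The two molecules first bind to a complex that lies 12.0 kcal/mol below them at B3LYP-D3(BJ)/def2-SVP; from the separated molecules the saddle point stands at 1.8 kcal/mol: the barriers here count from the complex, where the climb starts. The depth of the complex is no sharp number here: in a double-zeta basis close partners borrow each other's basis functions, and that lowers both the complex and the transition state by a few kcal/mol against the separated molecules. +5.0 kcal/mol: by so much this step's barrier moves from B3LYP-D3(BJ)/def2-SVP, 13.8 kcal/mol, to ωB97M-V/def2-TZVP, 18.8 kcal/mol. Of its class 450 steps are computed alike: for them that move has a median of +8.0 kcal/mol, and eight of ten lie between +7.0 kcal/mol and +8.9 kcal/mol: this step lies under the lower end of that span. For a next step of this class computed alike: add the class's median to the barrier at B3LYP-D3(BJ)/def2-SVP and allow for 1.0 kcal/mol: in eight of ten or more of these steps the sum lay that near the barrier at ωB97M-V/def2-TZVP. On this step itself 13.8 kcal/mol with the median added gives 21.8 kcal/mol, 3.0 kcal/mol from the 18.8 kcal/mol at ωB97M-V/def2-TZVP: outside that allowance; with nothing added the two barriers lie 5.0 kcal/mol apart; this step is one of the 450 steps counted.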